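`CC(C)/[CH:1]=[S+:7]/[O-:3].CC(C)(C)[C:2]#[CH:4]>>CC(C)[C@H:1]1[S:7][O:3][CH:4]=[C:2]1C(C)(C)C`

`CC(C)/[CH:1]=[S+:7]/[O-:3].c1ccc([C:2]#[CH:4])nc1>>CC(C)[C@H:1]1[S:7][O:3][CH:4]=[C:2]1c1ccccn1`

The two reactions shown share their class: either one, taken from left to right as drawn, is a 1,3-dipolar cycloaddition of a sulfine (a thiocarbonyl oxide) to an alkyne.

The single change between the two structures is the group on C2: a tert-butyl group in the tert-butyl member, a 2-pyridyl group in the 2-pyridyl member. On the left-hand side of each reaction stand two molecules. One is the same sulfine in both members: C1 carries an isopropyl group and a hydrogen and is double-bonded to the positively charged S7, which is bonded to the negatively charged O3. The other is a terminal alkyne, whose triple bond joins C2 to C4, with a hydrogen on C4. On the right-hand side stands one molecule, with a ring of five atoms running C1, S7, O3, C4, C2. It has two bonds that the left-hand side lacks: C1-C2 and O3-C4 are new bonds. C1-S7 drops to a single bond, C2-C4 drops to a double bond, and the formal charges on S7 and O3 are gone. C1 is a stereocentre on the right-hand side. The changed group stands directly on C2, an atom whose bonds change: on an alkyne carbon at the left, on a ring carbon bonded to C1 and C4 at the right. In the 2-pyridyl member the group is attached through the ring carbon adjacent to its nitrogen, which places that nitrogen two bonds from C2.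

A reaction energy is, for both members, the difference between the separate, relaxed molecules of the two sides, left-hand side subtracted from right-hand side; the reaction energies compared are electronic ones, for the gas phase; structures are not part of the comparison: reactants and products are those optimised at B3LYP-D3(BJ)/def2-SVP for both levels; a difference of 1.0 kcal/mol or less is too close to call; above that, the lower reaction energy is the more negative or less positive one.

Taken at B3LYP-D3(BJ)/def2-SVP, the reaction energy is -62.8 kcal/mol in the tert-butyl member's case and -71.2 kcal/mol in the 2-pyridyl member's: the 2-pyridyl member is lower in reaction energy by 8.4 kcal/mol.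

For the reaction energy at ωB97M-V/def2-TZVP the calculation returns -49.6 kcal/mol for the tert-butyl member and -56.6 kcal/mol for the 2-pyridyl member; the difference comes to 7.0 kcal/mol, and the lower value belongs to the 2-pyridyl member.

Subtracting the tert-butyl member's reaction energy from the 2-pyridyl member's gives the energy of a formal exchange: the 2-pyridyl member's reaction forwards, the tert-butyl member's backwards.

From B3LYP-D3(BJ)/def2-SVP to ωB97M-V/def2-TZVP, +13.2 kcal/mol is the shift of the tert-butyl member's reaction energy and +14.6 kcal/mol that of the 2-pyridyl member's; with its sign, the difference is -8.4 kcal/mol before and -7.0 kcal/mol after the change, 1.4 kcal/mol apart.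

The count for this class covers 566 pairs built from 461 reactions: this change of level shifts a reaction energy by 11.6 kcal/mol and the difference within a pair by 0.6 kcal/mol, median sizes; in eight pairs out of ten the difference changes by at most 1.8 kcal/mol; 435 pairs can be ranked at B3LYP-D3(BJ)/def2-SVP, and at ωB97M-V/def2-TZVP the ranking is unchanged in 374, reversed in none and lost, as too close, in 61; this pair was itself counted.

If the pair is a new one of this class, carry the difference at B3LYP-D3(BJ)/def2-SVP over unchanged; eight times out of ten the difference at ωB97M-V/def2-TZVP lies within 1.8 kcal/mol of that; the ranking is kept in 374 of 435 ranked pairs; one reaction energy alone shifts by 11.6 kcal/mol in the median, at least double the 0.6 kcal/mol of a difference; what is measured is the change of level, not the error of either level.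

This pair's own difference changes by 1.4 kcal/mol between the two settings, within the rule's 1.8 kcal/mol; at B3LYP-D3(BJ)/def2-SVP as at ωB97M-V/def2-TZVP, the lower reaction energy belongs to the 2-pyridyl member.

How often such an estimate holds was counted on some computed cases of the class; for further cases it may hold less often.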